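`CC(C)C[CH2:4][CH2:2][Se@@:3](C)=[O:6]>>CC(C)C[CH:4]=[CH2:2].C[Se:3][OH:6]`

`CC(=O)N[CH2:4][CH2:2][Se@@:3](C)=[O:6]>>CC(=O)N[CH:4]=[CH2:2].C[Se:3][OH:6]`

The pair shown is made of two reactions of a single class: each time, from left to right as drawn, a selenoxide syn elimination.

One group is changed between the two structures: the isobutyl member has an isobutyl group on C4, and the acetamido member has an acetamido group there, attached through its nitrogen. The left-hand side of each reaction holds one molecule, a selenoxide: C2 is bonded to C4 and to Se3, Se3 carries a methyl group and a doubly bonded O6, and H4 stands on C4. The right-hand side holds two molecules. One is an alkene built on C4 and C2; in the other, Se3 carries a methyl group and O6, and O6 carries the former H4. The H4-O6 bond is new on the right-hand side, while the H4-C4 and C2-Se3 bonds are gone. The C4-C2 bond rises to a double bond, and the Se3-O6 bond drops to a single bond. On both sides the changed group stands on C4, an atom whose bonds change; on the right-hand side C4 is one end of the double bond.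

A difference of 1.0 kcal/mol or less is too close to call; above that, the lower reaction energy is the more negative or less positive one; neither the kind of energy nor the medium changes: each number is an electronic reaction energy in the gas phase; the structures of reactants and products were optimised once, at B3LYP-D3(BJ)/def2-SVP, and both levels use them; a reaction energy is, for both members, the difference between the separate, relaxed molecules of the two sides, left-hand side subtracted from right-hand side.

The isobutyl member's reaction energy at B3LYP-D3(BJ)/def2-SVP amounts to 1.6 kcal/mol, the acetamido member's to 0.1 kcal/mol; the two differ by 1.5 kcal/mol, with the acetamido member the lower.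

At ωB97M-V/def2-TZVP, 1.1 kcal/mol is computed as the reaction energy of the isobutyl member, 0.6 kcal/mol as that of the acetamido member; neither is named as the lower, since 0.5 kcal/mol is too close to call.

Run the acetamido member's reaction forwards and the isobutyl member's backwards, on paper: the energy of that exchange is the acetamido member's reaction energy less the isobutyl member's.

As the level changes, the isobutyl member's reaction energy shifts by -0.5 kcal/mol, the acetamido member's by +0.5 kcal/mol: the difference goes from -1.5 kcal/mol to -0.5 kcal/mol, a change of 1.0 kcal/mol.

Within the class (75 counted pairs from 78 reactions), this change of level shifts a reaction energy by 0.6 kcal/mol and the difference within a pair by 0.7 kcal/mol, median sizes; in eight pairs out of ten the difference changes by at most 1.4 kcal/mol; 54 pairs can be ranked at B3LYP-D3(BJ)/def2-SVP, and at ωB97M-V/def2-TZVP the ranking is unchanged in 41, reversed in none and lost, as too close, in 13; the pairs counted for the class include this pair.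

On a further pair from this class, the difference at B3LYP-D3(BJ)/def2-SVP serves as the estimate at ωB97M-V/def2-TZVP, to within 1.4 kcal/mol eight times out of ten; in 41 of the 54 ranked pairs the lower member stays the same; in this class one reaction energy alone shifts no more than a difference changes: 0.6 kcal/mol against 0.7 kcal/mol in the median; whether either level is right in itself, these counts do not say.

Carried over unchanged, this pair's difference would be off by 1.0 kcal/mol, within the 1.4 kcal/mol allowed; the acetamido member lies lower at B3LYP-D3(BJ)/def2-SVP, while at ωB97M-V/def2-TZVP no lower member can be named.

How often such an estimate holds was counted on some computed cases of the class; for further cases it may hold less often.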